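`C/[N+:6]([CH2-:7])=[CH:9]/C.CCC[C:4]#[C:8]C`

Notes to self on this series. The one position that varies is the group on C4 of the alkyne partner, and four groups are tried there: propyl, 3-furyl, isopropyl and 2-furyl. C8, the other alkyne carbon, carries a methyl group every time. The other partner is the same in all four.

Take the propyl member as drawn: `C/[N+:6]([CH2-:7])=[CH:9]/C.CCC[C:4]#[C:8]C>>CCC[C:4]1=[C:8](C)[C@H:9](C)[N:6](C)[CH2:7]1`. One reactant is `C/[N+:6]([CH2-:7])=[CH:9]/C`, with C7, N6 and C9 as its reacting atoms, and the other is the alkyne `CCC[C:4]#[C:8]C`. Two bonds form: C9-C8 and C7-C4. The reacting atoms form a ring of five atoms at the transition state. C9-N6 drops to a single bond, and the drawn product is `CCC[C:4]1=[C:8](C)[C@H:9](C)[N:6](C)[CH2:7]1`, with a double bond between C8 and C4 in the new ring.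

What differs sits directly on C4, the alkyne carbon that meets C7. The members fall into two groups as drawn. In `C[C:8]#[C:4]c1ccco1` and `C[C:8]#[C:4]c1ccoc1`, a furan ring is attached to C4 through a ring carbon. In the 2-furyl member that carbon is bonded to the ring oxygen, and in the 3-furyl member it sits one atom away from the oxygen. In `C[C:8]#[C:4]C(C)C` and `C[C:8]#[C:4]CCC`, C4 carries a saturated chain. The isopropyl group is branched at the attached carbon, and the propyl group is a straight chain.

Open questions: how high is each barrier, and which other quantity changes along with it?

Energies come in here. The setting, unless another is named: electronic energy, ωB97M-V/def2-TZVP//B3LYP-D3(BJ)/def2-SVP, the gas phase, with a barrier measured from the separated molecules. The four members stand in rising order of the barrier in electronic energy above the separated molecules at ωB97M-V/def2-TZVP//B3LYP-D3(BJ)/def2-SVP in the gas phase: the 2-furyl member, 1.7 kcal/mol; the 3-furyl member, 4.2 kcal/mol, and the isopropyl member, 4.5 kcal/mol, and the propyl member, 4.8 kcal/mol, about the same. The spread comes out as a range of 3.1 kcal/mol between the lowest and the highest value of the barrier in electronic energy above the separated molecules at ωB97M-V/def2-TZVP//B3LYP-D3(BJ)/def2-SVP in the gas phase in the series.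

Does the reaction energy change from member to member along with the barrier? Side by side, the members run in rising order of the reaction energy in electronic energy between the separate, relaxed molecules of the two sides at ωB97M-V/def2-TZVP//B3LYP-D3(BJ)/def2-SVP in the gas phase: the 2-furyl member, -86.3 kcal/mol; the 3-furyl member, -83.8 kcal/mol, and the propyl member, -83.5 kcal/mol, and the isopropyl member, -83.1 kcal/mol, about the same.

Now the transition states themselves. By bond order is meant the Wiberg bond order in the IAO basis, by charge the IAO charge, at B3LYP-D3(BJ)/def2-SVP. The transition state is early in all four members.

How far have the new bonds come in each case? For the two furyl members, on average the two forming bonds stand at 18% of their change in bond order at the transition state of the 2-furyl member, and on average the two forming bonds stand at 21% of their change in bond order at the transition state of the 3-furyl member. For the other two, on average the two forming bonds stand at 22% of their change in bond order at the transition state of the isopropyl member, and on average the two forming bonds stand at 22% of their change in bond order at the transition state of the propyl member.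

How evenly do the two bonds change? The calculation finds a synchronicity of 0.95 at the transition state of the 2-furyl member and a synchronicity of 0.91 at the transition state of the 3-furyl member. The saturated chains show a synchronicity of 0.97 at the transition state of the isopropyl member and a synchronicity of 0.97 at the transition state of the propyl member. Bond by bond, C9-C8 and C7-C4 are about equally far along at the transition state of the 2-furyl member. At the transition state of the isopropyl member, C7-C4 and C9-C8 are about equally far along, and at the transition state of the propyl member, C7-C4 and C9-C8 are about equally far along.

One quantity left to check: the charge on the two alkyne carbons. The members stand in rising order of the charge on C8 at the transition state: the isopropyl member, -0.10 e, and the propyl member, -0.10 e, about the same; the 3-furyl member, -0.07 e, and the 2-furyl member, -0.06 e, about the same. For the furyl groups, the optimised structures have C4 with a charge of -0.13 e at the transition state of the 2-furyl member and C4 with a charge of -0.11 e at the transition state of the 3-furyl member. The saturated chains give C4 with a charge of -0.11 e at the transition state of the isopropyl member and C4 with a charge of -0.10 e at the transition state of the propyl member.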